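Two bonds break and one forms in `C[S@@:7](=[O:9])[S:3][CH2:4]c1ccc(C#N)cc1>>C[S:7][OH:9].N#Cc1ccc([CH:4]=[S:3])cc1`: H4-C4 and S3-S7 break, and H4-O9 forms. The step drawn here, read from left to right, is a syn elimination of a thiosulfinate over five centres, giving a thiocarbonyl compound and a sulfenic acid. What do you have on the left? One molecule, the thiosulfinate. Its S7 carries a methyl group, S3, and O9 through a drawn double bond, and the drawing gives S7 a defined configuration. S3 is joined to C4, a methylene carbon, and C4 bears H4, a second hydrogen and a benzene ring with a cyano group in the para position. How are the reacting atoms linked? Follow the chain O9, S7, S3, C4, H4: that is five atoms, and the new H4-O9 bond joins its two ends. What do you have on the right? Two molecules. H4 passes from C4 to O9, and this gives the sulfenic acid, a chain of methyl group, S7, O9 and H4. You can see that S7-O9 drops to a single bond there, and S7 has two neighbours. The other molecule is the thiocarbonyl compound: C4-S3 rises to a double bond, with S3 at the end of the molecule and C4 bearing one hydrogen and the ring. The two levels differ in how the energy is computed, not in the structures: the geometries are those of B3LYP-D3(BJ)/def2-SVP; electronic energies in the gas phase are used throughout; a reaction energy is the difference between the separate, relaxed molecules of the two sides. This step's reaction energy reads 14.2 kcal/mol at B3LYP-D3(BJ)/def2-SVP and 21.2 kcal/mol at B3LYP-D3(BJ)/def2-TZVP: a shift of +7.0 kcal/mol. Over 83 counted steps of this class, shifts run from +5.6 kcal/mol to +8.2 kcal/mol in eight cases of ten, with a median of +7.1 kcal/mol; among those counted, this step lies inside that span. Given a further step of the class, the reaction energy at B3LYP-D3(BJ)/def2-TZVP is estimated as the one at B3LYP-D3(BJ)/def2-SVP plus 7.1 kcal/mol, give or take 1.5 kcal/mol, as far as that span reaches from the median; the margin tells how well the one level can stand in for the other in this class, not how accurate either is. On this step: 14.2 kcal/mol plus 7.1 kcal/mol gives 21.3 kcal/mol, where B3LYP-D3(BJ)/def2-TZVP gives 21.2 kcal/mol, 0.1 kcal/mol away, inside the margin.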